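`CCC/[C:4](C)=[S+:6]/[O-:9].c1coc(C[C:1]#[CH:8])n1>>CCC[C@:4]1(C)[S:6][O:9][CH:8]=[C:1]1Cc1ncco1`

`CCC/[C:4](C)=[S+:6]/[O-:9].FC(F)(F)C[C:1]#[CH:8]>>CCC[C@:4]1(C)[S:6][O:9][CH:8]=[C:1]1CC(F)(F)F`

The two reactions drawn here belong to one class: read from left to right, each is a 1,3-dipolar cycloaddition of a sulfine (a thiocarbonyl oxide) to an alkyne.

The single change between the two structures is one group on the alkyne: the oxazol-2-yl member carries an oxazol-2-yl group where the trifluoromethyl member carries a trifluoromethyl group. The oxazol-2-yl group is a five-membered ring of three carbons, one oxygen and one nitrogen, attached through the carbon that lies between its oxygen and its nitrogen; the trifluoromethyl group is a carbon bearing three fluorines. In both members the alkyne is terminal: C8 bears a hydrogen, and C1 bears a methylene carbon, to which the changed group is attached. The changed group thus stands further off from the atoms that gain bonds: the methylene carbon separates it from C1. The other reactant is the same sulfine in both members: C4 bears a methyl and a propyl group and is double-bonded to S6, which carries a positive formal charge and is bonded to O9, which carries a negative one. Two bonds form, C4-C1 and O9-C8, and no bond breaks. C4-S6 drops to a single bond, and C1-C8 drops to a double bond. Each product is a neutral ring of five atoms, running C4, S6, O9, C8, C1 and closing back on C4; C4 bears the methyl and propyl groups, C8 keeps its hydrogen, and the methylene carbon with the changed group stands on C1.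

A barrier means, for both members, the height above the separated molecules; a gap is called only where it is larger than 1.0 kcal/mol; the barriers are given in electronic energy, all of them at B3LYP-D3(BJ)/def2-SVP; each structure is the one optimised in the gas phase, with the solvent model added by a single-point calculation.

The oxazol-2-yl member's barrier stands at 13.4 kcal/mol and the trifluoromethyl member's at 15.5 kcal/mol in the gas phase: the two lie 2.1 kcal/mol apart, and the oxazol-2-yl member has the lower barrier.

In a conductor-like polarizable continuum model of acetonitrile the calculation gives 17.7 kcal/mol for the oxazol-2-yl member and 18.3 kcal/mol for the trifluoromethyl member: 0.6 kcal/mol apart, and so too close to call.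

Between the gas phase and the conductor-like model of acetonitrile the two barriers move by +4.3 kcal/mol (the oxazol-2-yl member) and +2.8 kcal/mol (the trifluoromethyl member): the gap (the trifluoromethyl member's barrier less the oxazol-2-yl member's) goes from +2.1 kcal/mol to +0.6 kcal/mol and so moves by 1.5 kcal/mol.

Taking the counted pairs of the class together, 562 pairs of 457 reactions, a barrier's move has a median size of 3.0 kcal/mol, a gap's move one of 0.4 kcal/mol, and eight of ten gaps move by no more than 1.0 kcal/mol; the order that is called in the gas phase, in 276 pairs, stands in the conductor-like model of acetonitrile in 221, is turned round in 1 and is too close to call in 54; the count takes in this pair too.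

As for a further pair of this class, the estimate of the gap in the conductor-like model of acetonitrile is the gap in the gas phase, to within 1.0 kcal/mol in eight cases of ten; against a gap's 0.4 kcal/mol, a barrier's own median move is 3.0 kcal/mol: twice as much or more; the 1.0 kcal/mol comes from the spread of the gaps' moves and says nothing of the error of the continuum model.

Here the gap moves by 1.5 kcal/mol, which is beyond the allowance of 1.0 kcal/mol; the oxazol-2-yl member has the lower barrier in the gas phase; in the conductor-like model of acetonitrile the two are too close to call.

How often such an estimate holds was counted on some computed cases of the class; for further cases it may hold less often.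

A basis as small as def2-SVP describes oxidised sulfur poorly. On the same geometries the more reliable ωB97M-V/def2-TZVP gives gas-phase barriers of 24.1 kcal/mol for the oxazol-2-yl member and 25.3 kcal/mol for the trifluoromethyl member.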